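Reading outward from the reacting atoms, the drawing puts a vinyl group on one end of the ylide and a cyanomethyl group on the inner carbon of the alkene: `C=C/[CH:7]=[N+:8](\C)[CH2-:9].N#CC[CH:6]=[CH2:2]>>C=C[C@@H:7]1[N:8](C)[CH2:9][CH2:2][C@H:6]1CC#N`. As drawn, from left to right, this step is a 1,3-dipolar cycloaddition of an azomethine ylide to an alkene.

The ylide is `C=C/[CH:7]=[N+:8](\C)[CH2-:9]`, a chain of three reacting atoms, C7, N8 and C9. C7 carries one hydrogen and the vinyl group, and it is doubly bonded to N8. N8 carries the positive charge and a methyl group. C9 is a methylene end with the negative charge, joined to N8 by a single bond as drawn. The alkene is `N#CC[CH:6]=[CH2:2]`. C6 carries one hydrogen and the cyanomethyl group, which places the cyano group one carbon away from the reacting atom. C2 is a plain methylene end with two hydrogens.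

Two bonds form between the molecules: C7-C6 forms and C9-C2 forms. C7-N8 drops to a single bond, and C6-C2 drops to a single bond. The bonds inside the vinyl, methyl and cyano groups stay as drawn. At the saddle point the five reacting atoms form a ring, and this transition state is the exo one.

What is new in the product is a neutral five-membered ring holding one nitrogen, with the two new carbon-carbon bonds in it. C7 now bears the vinyl group and C6 the cyanomethyl group, each as a drawn stereocentre, and N8 is a tertiary amine nitrogen bearing its methyl group.

Geometries from B3LYP-D3(BJ)/def2-SVP; on them electronic energies in the gas phase, barriers from the complex of the two partners. The two molecules first bind to a complex that lies 1.4 kcal/mol below them at B3LYP/def2-SVP; from the separated molecules the saddle point stands at 3.0 kcal/mol: the barriers here count from the complex, where the climb starts. Keep basis-set superposition in mind: with a double-zeta basis, partners that sit close use each other's basis functions, so the complex and the saddle point both come out a few kcal/mol too low relative to the separated molecules. From B3LYP/def2-SVP to B3LYP-D3(BJ)/def2-SVP this step's barrier goes from 4.4 kcal/mol to 2.6 kcal/mol: by -1.8 kcal/mol. For that change the class's median is -2.1 kcal/mol over 308 steps computed alike; eight of ten lie between -3.2 kcal/mol and -1.3 kcal/mol; this step lies inside that span. For a next step of this class computed alike: add the class's median to the barrier at B3LYP/def2-SVP and allow for 1.1 kcal/mol: in eight of ten or more of these steps the sum lay that near the barrier at B3LYP-D3(BJ)/def2-SVP. For this step the sum is 2.3 kcal/mol and the barrier at B3LYP-D3(BJ)/def2-SVP 2.6 kcal/mol: 0.3 kcal/mol apart, within the allowance; without the median added the miss is 1.8 kcal/mol; this step is one of the 308 steps counted.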